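`[Rh+2:2]<-1<-2<-3<-4([O:4]C(=[O:3])C(C)(C)C)(<-[n:6]5c6n(-c7c(cc(cc7Cl)Cl)Cl)nc(c6c(=O)[nH]c5-c5[cH:5]cco5)SC)<-[cH]5[cH-]1[cH]2[cH]3[cH]54`

The organic partner is a pyrazolopyrimidinone, held on rhodium through its ring nitrogen N6. The carbon beside N6 carries a furan, and C5, with its hydrogen H5, is the furan carbon next to that junction. The pyrazole half bears a methylthio group on carbon and a trichlorophenyl group on nitrogen, and the pyrimidinone half holds a carbonyl and a nitrogen bearing hydrogen. Here is the step: `[Rh+2:2]<-1<-2<-3<-4([O:4]C(=[O:3])C(C)(C)C)(<-[n:6]5c6n(-c7c(cc(cc7Cl)Cl)Cl)nc(c6c(=O)[nH]c5-c5[cH:5]cco5)SC)<-[cH]5[cH-]1[cH]2[cH]3[cH]54>>[Rh+2:2]<-1<-2<-3<-45(<-[O:4]=C([OH:3])C(C)(C)C)(<-[n:6]6c([nH]c(c7c6n(nc7SC)-c6c(Cl)cc(Cl)cc6Cl)=O)-c6[c:5]5cco6)<-[cH-]5[cH]1[cH]2[cH]3[cH]45`.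

What happens here is a carbon-hydrogen cleavage at rhodium in which a bound carboxylate takes the hydrogen. At the start Rh2 carries cyclopentadienyl and pivalate. In the drawing the pivalate holds the metal through O4, and O3 is its carbonyl oxygen, pointing away from rhodium. The origin of both energies and geometries is a neural network potential, OrbMol v2. As drawn, Rh2-C5 and H5-O3 form, and C5-H5 breaks. After the step, N6 and C5 grip rhodium together as a chelate, the cyclopentadienyl ring is still in place, and the pivalate, now an acid, stays attached through O4.

The drawing leaves several matters open. Where does C5 sit before anything happens? At the start C5 touches Rh2, though the drawing shows no bond. What counts as the start, given a carboxylate that can hold the metal by both oxygens? The start is the form with one carboxylate arm free, and the cost of reaching it from the chelate is not counted. Does anything balance the charge on the complex? The whole is a cation with one charge, treated without a counterion. How far does the furan carbon travel towards the metal? In the reactant form Rh2-C5 is 2.58 Å, at the saddle point 2.25 Å, in the product form 2.01 Å. How far along is the hydrogen transfer at the top of the path? C5-H5 passes from 1.08 Å in the reactant form to 1.26 Å in the transition state, and at the saddle point H5-O3 is 1.37 Å, in the product form 0.98 Å. Does O4 keep its hold throughout? Rh2-O4 is 2.03 Å in the reactant form, 2.08 Å in the transition state and 2.15 Å in the product form. Does the hydrogen cross in a line? The angle C5-H5-O3 measures 168° in the transition state. How do the groups around the metal frame C5? The angle N6-Rh2-C5 is 81° at the saddle and 79° in the product form, and the angle O4-Rh2-C5 is 95° at the saddle.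

How steep is the step, then? OrbMol v2 imitates ωB97M-V/def2-TZVPD; a small network taught at this level on like steps corrected its electronic energies. Zero-point energy is not part of the electronic energies, while a hydrogen moves in this step. Numbers mean gas-phase electronic energy, measured from the first minimum. The path has to clear a 10.4 kcal/mol barrier. The path was traced from one starting conformer. The step ends 13.0 kcal/mol below its start, and the product faces a barrier that comes to 23.4 kcal/mol for the way back.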